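`CCOC(=O)[C:5](=[CH2:2])[CH2:4][Se@:7](C)=[O:6]`

C2-O6 has to be made and C4-Se7 has to be broken, and I write the whole step out to read it: `CCOC(=O)[C:5](=[CH2:2])[CH2:4][Se@:7](C)=[O:6]>>CCOC(=O)[C:5]([CH2:2][O:6][Se:7]C)=[CH2:4]`. I take the left side atom by atom. C5 carries the ester group, a double bond to C2 and a single bond to C4. C4 is a methylene carbon bonded to Se7. Se7 carries a methyl group and a double bond to O6. C2 is a methylene end.

Now the right side. C2 is a methylene carbon joined to C5 and to O6. O6 is joined to C2 and to Se7. Se7 still carries its methyl group. C4 is now the methylene end, and the ester group is still on C5.

I note what else the drawing asks for. C5-C4 rises to a double bond. C2-C5 drops to a single bond. Se7-O6 drops to a single bond. O6 keeps Se7 as a neighbour and takes on C2. The reacting atoms are C2, C5, C4, Se7 and O6, and at the transition state they form a ring of five atoms.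

As drawn, from left to right, this step is a [2,3]-sigmatropic rearrangement of an allylic sulfoxide or selenoxide (the Mislow-Evans type).

I commit to walking the path from the reactant end. Before any number, I fix my footing. The level is B3LYP-D3(BJ)/def2-SVP in the gas phase, the energies are given in electronic energy and a barrier is counted from the minimum at the reactant end of the path, unless something else is named. Bond orders are Wiberg bond orders in the IAO basis.

I start with the pair C2 and O6, and with C4-Se7. Once 2% of the stretch of the path in which the bonds change lies behind, the electronic energy at B3LYP-D3(BJ)/def2-SVP in the gas phase has come to 2.2 kcal/mol above the minimum at the reactant end of the path; C2-O6 measures 2.75 Å (bond order 0.06), C4-Se7 measures 2.09 Å (0.75).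

I move on to the saddle point. Where does the transition state lie? The transition state lies at 44% of the stretch of the path in which the bonds change.

How high does the path stand there? The calculation gives a barrier of 7.5 kcal/mol in electronic energy above the minimum at the reactant end of the path at B3LYP-D3(BJ)/def2-SVP in the gas phase. Beside it stands a barrier of 14.1 kcal/mol in electronic energy above the minimum at the reactant end of the path at ωB97M-V/def2-TZVP//B3LYP-D3(BJ)/def2-SVP in the gas phase.

Is this transition state early or late? Early or late is judged here by the bond orders: on average the two forming and breaking bonds have come 37% of their way at the transition state (early under 40%, late over 60%), which makes it early; the place on the way, in per cent of the stretch, is a second measure. The path runs in one stage.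

I go on past the saddle point. My eye stays on C2-O6 and C4-Se7. Once 74% of the stretch of the path in which the bonds change lies behind, the electronic energy at B3LYP-D3(BJ)/def2-SVP in the gas phase has come to 3.3 kcal/mol below the minimum at the reactant end of the path; C2-O6 measures 1.49 Å (bond order 0.87), C4-Se7 measures 2.62 Å (0.19).

The point at 74% of that stretch is not the path's end: its energy stands 13.3 kcal/mol above the minimum at the product end of the path. The step comes with a -16.6 kcal/mol reaction energy in electronic energy between the minima at the two ends of the path at B3LYP-D3(BJ)/def2-SVP in the gas phase.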